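`COc1cccc(C2([S@@H+:7][SiH2-:8])CC2)c1`

A: Begin with what the drawing carries. The molecule holds a benzene ring with a methoxy group, and meta to that group the benzene ring bears a three-membered carbon ring through one of its ring carbons. That same ring carbon also carries sulfur S7. S7 bears H7 and is joined to silicon Si8. S7 is drawn with a formal positive charge, and Si8 is drawn with a formal negative charge and two further hydrogens.

B: And the step as drawn?

A: The step is `COc1cccc(C2([S@@H+:7][SiH2-:8])CC2)c1>>COc1cccc(C2([S:7][SiH3:8])CC2)c1`. H7 leaves S7 and ends on Si8, which means that Si8-H7 forms and S7-H7 breaks. The product side shows no formal charges, and Si8 there carries three hydrogens.

B: So one hydrogen passes between two atoms that are bonded to each other. The three-membered ring, the benzene ring and the methoxy group are drawn alike on both sides, and so is the carbon-sulfur bond to S7.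

A: As drawn, from left to right, this step is a shift of a hydrogen from sulfur to silicon in the Lewis adduct of a silylene with a single thiol molecule, the second half of the insertion into the S-H bond, computed in the gas phase.

B: Which conventions go with the numbers for this step?

A: For the numbers, unless the sentence names something else, read every energy as electronic energy at B3LYP-D3(BJ)/def2-SVP in the gas phase and every barrier as measured from the minimum at the reactant end of the path. Also, by bond order is meant the Wiberg bond order in the IAO basis, by charge the IAO charge. The path has a single stage.

B: What do Si8-H7 and S7-H7 look like on the climb?

A: For these two bonds, the point at 8% of the stretch of the path in which the bonds change has an electronic energy at B3LYP-D3(BJ)/def2-SVP in the gas phase of 10.1 kcal/mol above the minimum at the reactant end of the path, with 2.22 Å for Si8-H7 (bond order 0.08), 1.37 Å for S7-H7 (0.89).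

B: Where does the transition state lie?

A: The transition state lies at 63% of the stretch of the path in which the bonds change.

B: And how does it stand by bond order?

A: At the transition state the two forming and breaking bonds stand, on average, at 59% of their change in bond order; under 40% counts as early and over 60% as late, so it is central; the per cent of the stretch measures something else, the place on the way.

B: How high is the barrier?

A: The climb comes out as a 14.6 kcal/mol barrier in electronic energy above the minimum at the reactant end of the path at B3LYP-D3(BJ)/def2-SVP in the gas phase, beside an 18.5 kcal/mol barrier in electronic energy above the minimum at the reactant end of the path at ωB97M-V/def2-TZVP//B3LYP-D3(BJ)/def2-SVP in the gas phase.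

B: And on the descent, what do S7-H7 and Si8-H7 show?

A: The point at 74% of the stretch of the path in which the bonds change has an electronic energy at B3LYP-D3(BJ)/def2-SVP in the gas phase of 13.8 kcal/mol above the minimum at the reactant end of the path, with 1.57 Å for Si8-H7 (bond order 0.69), 1.77 Å for S7-H7 (0.28). From the point at 74% of that stretch the energy has 58.8 kcal/mol yet to fall to the minimum at the product end of the path. The calculation gives a -45.0 kcal/mol reaction energy in electronic energy between the minima at the two ends of the path at B3LYP-D3(BJ)/def2-SVP in the gas phase.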